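How high is the barrier for this step, and how close can somebody get from the structures alone?

Let us start with what the forecaster could see, and what not. The forecaster could see the drawing: `C[S:1]Cc1ccccc1Cl.C[CH2:4][Cl:6]>>C[S@@+:1](Cc1ccccc1Cl)[CH2:4]C.[Cl-:6]`. It could also see which bonds change, S1-C4 and C4-Cl6, and what was asked. It could see no calculated number.

As drawn, from left to right, this step is a bimolecular alkylation of a sulfide by an alkyl halide to a sulfonium salt.

Partner A is `C[S:1]Cc1ccccc1Cl`, which bears S1, and partner B is `C[CH2:4][Cl:6]`, which bears C4 and Cl6. Read the drawing atom by atom. S1 is joined to a methyl group and to a benzyl group, and the ring of that benzyl group bears a chlorine next to the carbon that carries the side chain. C4 is the methylene carbon of the ethyl group, joined to Cl6. S1-C4 forms, C4-Cl6 breaks, chloride leaves as an anion and S1 ends up with a positive charge.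

The forecaster reasoned that S1 was soft and polarizable, yet that its lone pairs were not very basic. It expected the benzyl group and its ring chlorine to make S1 a somewhat weaker nucleophile. The forecaster thought the ethyl group would raise the barrier modestly. The forecaster judged chloride a moderate leaving group. From these points the forecaster inferred one figure for the barrier. The forecaster pictured S1-C4 as still long at the transition state and C4-Cl6 as clearly stretched, and it guessed a length for each. The forecaster assumed that the two bonds would change fairly synchronously, and it concluded that the transition state would be central.

Now to the calculation, and to the shape of the path. The path has a single stage.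

Take the forming bond. The optimised saddle point has S1-C4 measuring 2.52 Å at the transition state, and the path ends with S1-C4 measuring 1.83 Å at the product end of the path. The blind forecast of 2.40 Å for S1-C4 at the transition state is 0.12 Å shorter than the calculated value and counts as a hit.

The breaking bond begins with C4-Cl6 measuring 1.84 Å at the reactant end of the path, and then the saddle point shows C4-Cl6 measuring 2.43 Å at the transition state. The forecast of 2.35 Å for C4-Cl6 is 0.08 Å shorter than the calculated value and counts as a hit.

Bond orders speak to the look of the saddle point, and charges are IAO charges and bond orders are Wiberg bond orders in the IAO basis, at B3LYP-D3(BJ)/ma-def2-SVP (with p functions on hydrogen). The structure has S1-C4 with a bond order of 0.37 at the transition state, beside C4-Cl6 with a bond order of 0.41. S1-C4 has covered 38% of the way to its product bond order, and C4-Cl6 has covered 57% of the way to its product bond order. The two forming and breaking bonds have made 48% of their change in bond order on average, with a synchronicity of 0.81 at the transition state. The blind forecast that the transition state would be central holds: the saddle point is central.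

Charges come next, with 0.04 e on S1 at the reactant end of the path and then 0.26 e on S1 at the transition state. The leaving atom goes with -0.19 e on Cl6 at the reactant end of the path and then -0.68 e on Cl6 at the transition state. Turning to the frontier orbitals, the gap from the HOMO of partner A to the LUMO of partner B at B3LYP-D3(BJ)/ma-def2-SVP (with p functions on hydrogen), 6.5 eV, is smaller than the gap from the HOMO of partner B to the LUMO of partner A at B3LYP-D3(BJ)/ma-def2-SVP (with p functions on hydrogen), 7.3 eV.

Energies remain, and they need a convention. Energies are given in electronic energy at ωB97M-V/def2-TZVP//B3LYP-D3(BJ)/ma-def2-SVP (with p functions on hydrogen) in a conductor-like polarizable continuum model of acetonitrile, unless something else is named, and a barrier is counted from the separated molecules; the geometries were optimised in that medium too.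

Bending the two partners into their saddle-point shapes has a price. The electronic distortion energy of partner A at B3LYP-D3(BJ)/ma-def2-SVP (with p functions on hydrogen) in a conductor-like polarizable continuum model of acetonitrile, 0.7 kcal/mol, is smaller than that of partner B, 24.8 kcal/mol. The 0.7 kcal/mol of electronic energy to distort partner A, the 24.8 kcal/mol of electronic energy to distort partner B and the electronic interaction energy of -10.8 kcal/mol between them add up to the barrier of 14.7 kcal/mol in electronic energy above the separated molecules at B3LYP-D3(BJ)/ma-def2-SVP (with p functions on hydrogen) in a conductor-like polarizable continuum model of acetonitrile.

Between the two ends of the step stands a reaction energy of 0.5 kcal/mol in electronic energy between the separate, relaxed molecules of the two sides at ωB97M-V/def2-TZVP//B3LYP-D3(BJ)/ma-def2-SVP (with p functions on hydrogen) in a conductor-like polarizable continuum model of acetonitrile.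

The climb comes out as a barrier of 23.6 kcal/mol in electronic energy above the separated molecules at ωB97M-V/def2-TZVP//B3LYP-D3(BJ)/ma-def2-SVP (with p functions on hydrogen) in a conductor-like polarizable continuum model of acetonitrile. The blind forecast of 26.0 kcal/mol for the barrier in electronic energy above the separated molecules at ωB97M-V/def2-TZVP//B3LYP-D3(BJ)/ma-def2-SVP (with p functions on hydrogen) in a conductor-like polarizable continuum model of acetonitrile lies 2.4 kcal/mol over the calculated value.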